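I write the step down: `C[C:6](C)(/[CH:9]=[CH:1]/[N+](=O)[O-])[S:3][C:7]#[N:4]>>C[C:6](C)=[CH:9][C@@H:1]([N+](=O)[O-])[N:4]=[C:7]=[S:3]`.

The forecaster thought of one cycle of six atoms: N4, C7, S3, C6, C9 and C1. As drawn, from left to right, this step is a [3,3]-sigmatropic rearrangement of an allylic cyanate or thiocyanate to an isocyanate or isothiocyanate.

I read the drawing before going on. S3 is bonded to C6, and C6 carries two methyl groups. C6 is also bonded to C9. C9 is double-bonded to C1, and the nitro group stands on C1. On its other side, S3 is bonded to C7, and C7 is triple-bonded to N4. So N4-C1 forms and S3-C6 breaks. C6-C9 rises to a double bond. C9-C1 drops to a single bond. C7-S3 rises to a double bond, and N4-C7 goes from triple to double as drawn. I commit to that map.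

Now the forecaster's weighing of the substituents. The forecaster reasoned that the two methyl groups would make S3-C6 a tertiary carbon-sulfur bond. That end of the cycle should loosen early and considerably. The nitro group on C1 was thought to pull the other way. The forecaster argued that C1 would tolerate cationic character poorly. The incoming nitrogen was expected to be only a modest nucleophile. The isothiocyanate linkage was thought to be intrinsically more stable than the thiocyanate. The forecaster concluded that the tertiary centre would lower the barrier, and that the nitro group would partly offset this. The barrier was expected to land somewhat below that of an unsubstituted allyl thiocyanate. S3-C6 should be stretched well beyond a normal single bond. N4-C1 should still be long. The forecaster expected the making and the breaking to be evenly matched, which would give a central transition state.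

Now I turn to the calculation, one question at a time. I begin with the bond that breaks. The optimised reactant has S3-C6 measuring 1.91 Å at the reactant end of the path. At the saddle point I find S3-C6 measuring 2.75 Å at the transition state. The forecast of 2.60 Å for S3-C6 turned out 0.15 Å too short, which counts as a hit.

I keep that distance and move to the bond that forms. The path ends with N4-C1 measuring 1.40 Å at the product end of the path. The saddle point itself has N4-C1 measuring 2.13 Å at the transition state. The forecast of 2.25 Å for N4-C1 turned out 0.12 Å too long, which counts as a hit.

Distances alone leave me one step short. How far has each bond come? I need a convention for that: charges are IAO charges and bond orders are Wiberg bond orders in the IAO basis, at B3LYP-D3(BJ)/def2-SVP. The optimised saddle point carries N4-C1 with a bond order of 0.29 at the transition state and S3-C6 with a bond order of 0.23. On the forming side, N4-C1 has covered 28% of the way to its product bond order. On the breaking side, S3-C6 has covered 74% of the way to its product bond order. The two forming and breaking bonds have made 51% of their change in bond order on average. The blind forecast that the transition state would be central holds: this is a central transition state. At the transition state, N4-C1 is less advanced than S3-C6. So the breaking runs ahead of the making, whereas the forecaster expected the two to be evenly matched. As for the sequence, along the path S3-C6 changes before N4-C1. Along the path the bonds change in one stage.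

What about the remaining bonds of the ring? Around the thiocyanate carbon I find C7-S3 with a bond order of 1.55 at the transition state and N4-C7 with a bond order of 2.37. Along the carbon chain stand C6-C9 with a bond order of 1.45 and C9-C1 with a bond order of 1.42.

Next, the charge at the two heteroatoms. Sulfur goes from 0.22 e on S3 at the reactant end of the path to -0.01 e on S3 at the transition state. Nitrogen goes from -0.22 e on N4 at the reactant end of the path to -0.30 e on N4 at the transition state.

That leaves the energy, and I fix its terms now: unless something else is named, barriers are counted from the reactant at its lowest located minimum and given in electronic energy with zero-point energy, in the gas phase, at ωB97X-D/def2-TZVP//B3LYP-D3(BJ)/def2-SVP. The balance of the whole step comes out as a -7.5 kcal/mol reaction energy at ωB97X-D/def2-TZVP//B3LYP-D3(BJ)/def2-SVP in the gas phase, in electronic energy with zero-point energy, between the reactant and the product, each at its lowest located minimum.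

Now the climb. One set of structures, the saddle point and the minima on both sides as optimised at B3LYP-D3(BJ)/def2-SVP, gives a barrier in electronic energy with zero-point energy above the reactant at its lowest located minimum in the gas phase of 17.4 kcal/mol at B3LYP-D3(BJ)/def2-SVP, 18.6 kcal/mol at B3LYP/6-31G(d), 17.3 kcal/mol at B3LYP-D3(BJ)/6-31G(d), 27.3 kcal/mol at ωB97M-V/def2-TZVP and 26.6 kcal/mol at ωB97X-D/def2-TZVP. The blind forecast of 24.0 kcal/mol for the barrier in electronic energy with zero-point energy above the reactant at its lowest located minimum at ωB97X-D/def2-TZVP//B3LYP-D3(BJ)/def2-SVP in the gas phase turned out 2.6 kcal/mol too low.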